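`COC[C:5]#[N+:1][N-:9][C:7]1=[C:10]([CH3:4])CCC1`

Two bonds have to change in this reaction: H4-C5 has to be made and H4-C4 has to be broken. The step as drawn is `COC[C:5]#[N+:1][N-:9][C:7]1=[C:10]([CH3:4])CCC1>>COC/[CH:5]=[N:1]/[N:9]=[C:7]1/CCC[C:10]1=[CH2:4]`.

The step drawn here, read from left to right, is a [1,6] shift of hydrogen from a methyl group, cis to the dipole on the far carbon of the vinyl group, to the nitrile carbon of an N-vinyl nitrile imine, giving an azine.

This shift is one of two rival steps of this nitrile imine, and this calculation does not show it to beat the other, ring closure to a 4H-pyrazole.

As a bench chemist, I read the left side as a charged-up chain hung on a ring. The reactant holds a five-membered carbon ring with one double bond in it. That double bond is C10-C7. C10 carries the methyl group, whose carbon is C4, and H4 is one of its three hydrogens. At the other end of the dipole, C5 bears a methoxymethyl group and, as drawn, no hydrogen at all. C5 and N1 share a triple bond, N1 has the formal plus charge and N9 has the formal minus charge. The six atoms C4, C10, C7, N9, N1 and C5 make up a chain, and H4 stands on one end of it on the left and on the other end on the right. The product is the azine, with no formal charges drawn. C5 now has the former H4 on it, and N1-C5 is drawn as a double bond. C7-N9 rises to a double bond and C10-C7 drops to a single bond. C4 has two hydrogens left, and C4-C10 rises to a double bond, which gives the ring a methylene end.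

Geometries, harmonic frequencies and energies are all computed at B3LYP-D3(BJ)/def2-SVP in the gas phase; in this class one molecule becomes another; for both reaction energies the reactant side's energy is taken off the product side's: a difference between the reactant and the product, each at its lowest located minimum. This step has an electronic reaction energy of -18.0 kcal/mol; with zero-point energy it stands at -17.6 kcal/mol: a correction of +0.4 kcal/mol. Every vibration keeps some energy even at absolute zero, its zero-point energy, and the correction is the change of that energy; the number of molecules stays the same, so no free motion is traded for vibration: the correction comes from vibrations that have grown stiffer or softer. Leaving the class aside and counting all 17,607 computed steps in which one molecule becomes another, none larger than 26 non-hydrogen atoms, the middle one of the corrections is 0.0 kcal/mol; four in five stay between -0.9 kcal/mol and +1.9 kcal/mol; a step of an unknown class can go by the rule by the count of molecules: its electronic reaction energy alone, with a margin of 1.9 kcal/mol. Among 99 counted steps of this class the median correction is +0.7 kcal/mol; +0.3 kcal/mol to +1.0 kcal/mol holds four in five; the step told here stands inside that range. Knowing the class sharpens the estimate: add 0.7 kcal/mol to the electronic reaction energy of a further step to reach the one with zero-point energy, margin 0.4 kcal/mol, that range's farthest reach from its median, which covers at least four in five of the counted steps; it is the correction's spread that the margin measures: how accurate the reaction energy is at this level is another matter; 0.4 kcal/mol on a median correction of 0.7 kcal/mol: more than half: what the class adds for a further step is the direction of the correction more than a number. Worked on this step, the rule by the count of molecules keeps -18.0 kcal/mol; the calculation has -17.6 kcal/mol; the two lie 0.4 kcal/mol apart, inside the count's margin of 1.9 kcal/mol. With the class known, -18.0 kcal/mol plus 0.7 kcal/mol comes to -17.3 kcal/mol, which leaves 0.3 kcal/mol to the computed -17.6 kcal/mol, inside the class's margin of 0.4 kcal/mol; the nearer estimate is the class's.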